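`[CH:8]#[N+:7][NH-:9].CS(=O)(=O)[C:1](C)=[CH2:5]`

Before any number is trusted, the bookkeeping has to be right. Two bonds have to be made: C8-C5 forms and N9-C1 forms. No bond of the drawing is broken outright. The partners are `[CH:8]#[N+:7][NH-:9]`, a chain of three heavy atoms with C8 at one end and N9 at the other, and `CS(=O)(=O)[C:1](C)=[CH2:5]`, an alkene whose C1 bears a methyl group and a methylsulfonyl group while C5 is a plain methylene end. The product is `CS(=O)(=O)[C@:1]1(C)[NH:9][N:7]=[CH:8][CH2:5]1`, a five-membered ring. In the drawings C8-N7 drops to a double bond, and C5-C1 drops to a single bond. At the transition state the reacting atoms C8, N7, N9, C1 and C5 form a ring of five atoms.

What has to be known? Where do the two ends of each new bond stand at the start of the bond changes, and what is the energy there? How high is the top, and where on the path does it lie? Do the bonds change in a single sweep or in separate phases? And what is left to do at the product end?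

Two conventions come ahead of any answer. For the bonds, the bond orders are of Wiberg's kind, in the IAO basis and the charges are IAO charges. For the energies, energies are given in electronic energy at B3LYP-D3(BJ)/def2-SVP in the gas phase, unless something else is named, and a barrier is counted from the complex of the two partners.

Start at the reactant end and look at the two gaps, carbon to carbon and nitrogen to carbon. In the calculation, at 1% of the stretch of the path in which the bonds change the electronic energy at B3LYP-D3(BJ)/def2-SVP in the gas phase is 4.2 kcal/mol above the complex of the two partners, with C8-C5 at 2.71 Å (bond order 0.07), N9-C1 at 2.73 Å (0.05).

The next thing to ask about is the shape of the path. Is there a pause between the two closures? As computed, along the path the bonds change in one stage. How is each new bond placed within that stretch? For the carbon-carbon contact, C8-C5 is half changed at 45% of the stretch of the path in which the bonds change. For the nitrogen-carbon contact, N9-C1 is half changed at 58% of that stretch.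

Now the top. Where is it? According to the path, the transition state comes at 32% of that stretch, and judged by how far the bond changes have come, the transition state is early. What do the two gaps look like at that place? There, at 32% of the stretch of the path in which the bonds change the electronic energy at B3LYP-D3(BJ)/def2-SVP in the gas phase is 8.2 kcal/mol above the complex of the two partners, with C8-C5 at 2.26 Å (bond order 0.29), N9-C1 at 2.45 Å (0.20).

How high is that, stated as a barrier? The optimised saddle point stands for an 8.2 kcal/mol barrier in electronic energy above the complex of the two partners at B3LYP-D3(BJ)/def2-SVP in the gas phase. A sceptic asks whether a second functional with a wider basis, on the same geometry, changes the answer. That check returns an 8.7 kcal/mol barrier in electronic energy above the complex of the two partners at ωB97M-V/def2-TZVP//B3LYP-D3(BJ)/def2-SVP in the gas phase.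

What remains is the product end. Look once again at the same two distances and their bond orders, and at the energy of the closing ring: at 99% of the stretch of the path in which the bonds change the electronic energy at B3LYP-D3(BJ)/def2-SVP in the gas phase is 45.7 kcal/mol below the complex of the two partners, with C8-C5 at 1.52 Å (bond order 0.99), N9-C1 at 1.61 Å (0.91).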